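`CC(=O)[C:6]#[N+:2][O-:9].C[C:5]#[C:8]C=O`

What has to be made here, and what has to give way? C6-C8 forms and O9-C5 forms; these are the two new bonds. Everything else is read off the drawn structures. One partner is `CC(=O)[C:6]#[N+:2][O-:9]`: C6 carries an acetyl group and is drawn with a triple bond to N2, N2 bears a formal positive charge, and O9 on N2 bears the formal negative charge. The other partner is `C[C:5]#[C:8]C=O`: C5 carries a methyl group, C8 carries a formyl group, and a triple bond is drawn from C5 to C8. The product is `CC(=O)[c:6]1[n:2][o:9][c:5](C)[c:8]1C=O`, a ring made of C6, N2, O9, C5 and C8, with the acetyl group still on C6, the methyl group still on C5 and the formyl group still on C8. At the saddle point the reacting atoms form a ring of five atoms.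

The drawings tell which atoms end up joined. They are silent on three things, and a careful reader asks for each in turn. Where on the path does the transition state lie? How high is it? Do the two new bonds change together, or one after the other?

Nothing can be weighed until the yardsticks are fixed. For the bonds, by bond order is meant the Wiberg bond order in the IAO basis. For the energies, the level is B3LYP-D3(BJ)/def2-SVP in the gas phase and the energies are given in electronic energy, unless something else is named; a barrier is counted from the complex of the two partners.

Now to the reactant end of the path. What has to be known there is how far apart the two pairs of atoms stand and what the energy already is. In the calculation, at 1% of the stretch of the path in which the bonds change the electronic energy at B3LYP-D3(BJ)/def2-SVP in the gas phase is 13.8 kcal/mol above the complex of the two partners, with C6-C8 at 2.53 Å (bond order 0.07), O9-C5 at 2.63 Å (0.06).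

The next thing to know is where the top of the profile sits along this stretch. The computed path places it plainly: the transition state lies at 20% of the stretch of the path in which the bonds change. How is such a position to be judged? On that, judged by how far the bond changes have come, the transition state is early.

And the height? The path's own level yields a barrier in electronic energy above the complex of the two partners at B3LYP-D3(BJ)/def2-SVP in the gas phase that comes to 17.4 kcal/mol. One functional alone is a thin basis for a number, so a second opinion on the same geometry is worth having. That single-point check returns a barrier in electronic energy above the complex of the two partners at ωB97M-V/def2-TZVP//B3LYP-D3(BJ)/def2-SVP in the gas phase that comes to 18.9 kcal/mol.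

Is there any pause on the way, a second episode of bond change? As to the shape of the profile, along the path the bonds change in one stage.

Past the top, the thing to look at is the product end: the two contacts that were watched at the start, now as members of the ring, and the energy that goes with them. There, at 98% of the stretch of the path in which the bonds change the electronic energy at B3LYP-D3(BJ)/def2-SVP in the gas phase is 60.7 kcal/mol below the complex of the two partners, with C6-C8 at 1.47 Å (bond order 1.16), O9-C5 at 1.45 Å (1.05).

One question is still open, and two end points of a path do not speak to it. Each new bond has to be followed for itself. For the carbon-carbon bond, C6-C8 is half changed at 42% of the stretch of the path in which the bonds change. For the oxygen-carbon bond, O9-C5 is half changed at 62% of that stretch. As for the sequence, along the path O9-C5 lags behind C6-C8.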